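`O=[S:7]1(=O)[CH2:5][CH:10]=[CH:2][CH:1]=[C:3](Br)[CH2:9]1`

Bonds to break: C5-S7 and C9-S7; bonds to make between new partners: none. The reaction as drawn: `O=[S:7]1(=O)[CH2:5][CH:10]=[CH:2][CH:1]=[C:3](Br)[CH2:9]1>>O=[S:7]=O.Br[C:3](/[CH:1]=[CH:2]\[CH:10]=[CH2:5])=[CH2:9]`. As drawn, from left to right, this step is a cheletropic loss of sulfur dioxide from a 2,7-dihydrothiepine 1,1-dioxide to a hexa-1,3,5-triene whose middle double bond is cis along the chain. The reactant is a seven-membered ring with S7 as its one heteroatom. S7 carries two oxo oxygens and is joined to C5 and C9, each of them a methylene carbon. From C5 the ring runs through C10, C2, C1 and C3 to C9, with double bonds drawn at C10-C2 and C1-C3. C3 carries the bromine, and C10, C2 and C1 carry one hydrogen each. S7 leaves with its two oxygens as sulfur dioxide, `O=S=O`. The other product, `[CH2:5]=[CH:10]/[CH:2]=[CH:1]\[C:3](=[CH2:9])Br`, is an open chain of six carbons with C5 and C9 as its two methylene ends. C5-C10, C2-C1 and C3-C9 each rise to a double bond. C10-C2 and C1-C3 each drop to a single bond. The middle double bond of the chain is C2-C1, with C10 and C3 drawn on the same side of it. Every barrier here is an electronic energy at B3LYP-D3(BJ)/def2-SVP; every structure stays as optimised in the gas phase; a solvent model changes the energy alone; as its zero a barrier has the reactant at its lowest located minimum. From the gas phase to a conductor-like polarizable continuum model of toluene this step's barrier goes from 19.6 kcal/mol to 20.2 kcal/mol, and the shift is +0.6 kcal/mol. Across the 137 steps counted in this class, the median shift of the barrier is +0.6 kcal/mol; eight of ten lie between +0.1 kcal/mol and +0.8 kcal/mol; this step, itself counted, lies within that span. If a further step of this class is in question, the estimate of the barrier in the conductor-like model of toluene is the value in the gas phase plus 0.6 kcal/mol; the margin that goes with the estimate is 0.5 kcal/mol, the farthest that the span runs from its median; the margin speaks of the shift alone and leaves open whether the continuum model is right; at 0.5 kcal/mol the margin is over half of the median's 0.6 kcal/mol: the rule says which way the barrier shifts rather than how far. For the step at hand, 19.6 kcal/mol plus 0.6 kcal/mol gives 20.2 kcal/mol, the very value computed in the conductor-like model of toluene, to the tenth; with nothing added the gap would be 0.6 kcal/mol. B3LYP-D3(BJ)/def2-SVP puts this step's gas-phase barrier too low: on the same geometries ωB97M-V/def2-TZVP gives 36.2 kcal/mol.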